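I begin with the ring of atoms in which the bonds change, and I read it off the step as drawn: `C=CC/[N+:8]([O-:6])=[CH:2]/c1ccccc1.FC(F)(F)[C:7]#[CH:3]>>C=CC[N:8]1[O:6][C:7](C(F)(F)F)=[CH:3][C@@H:2]1c1ccccc1`. At the transition state the reacting atoms form a ring of five atoms: C2, N8, O6, C7 and C3. The step drawn here, read from left to right, is a 1,3-dipolar cycloaddition of a nitrone to an alkyne. Two bonds form, C2-C3 and O6-C7. C2-N8 drops to a single bond. C3-C7 is drawn triple on the left and double on the right. The phenyl group stands on C2 and the trifluoromethyl group on C7.

Now the open questions. How high is the saddle point of this step? Does one number cover it? What happens to that number as I move from one kind of energy to the next?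

I fix the convention now: energies are given in electronic energy at ωB97M-V/def2-TZVP//B3LYP-D3(BJ)/def2-SVP in the gas phase and a barrier is counted from the separated molecules, unless something else is named. The bare electronic energy comes first, and I write down a 10.3 kcal/mol barrier above the separated molecules, in electronic energy at ωB97M-V/def2-TZVP//B3LYP-D3(BJ)/def2-SVP in the gas phase.

Next I add zero-point energy. Here the calculation gives an 11.0 kcal/mol barrier above the separated molecules, in electronic energy with zero-point energy at ωB97M-V/def2-TZVP//B3LYP-D3(BJ)/def2-SVP in the gas phase. Going from electronic energy to electronic energy with zero-point energy at B3LYP-D3(BJ)/def2-SVP in the gas phase moves the barrier, counted from the separated molecules, by 0.7 kcal/mol: the two values count as about the same.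

Enthalpy is my next stop. The step carries a 10.7 kcal/mol barrier above the separated molecules, in enthalpy at ωB97M-V/def2-TZVP//B3LYP-D3(BJ)/def2-SVP in the gas phase. Going from electronic energy to enthalpy at B3LYP-D3(BJ)/def2-SVP in the gas phase moves the barrier, counted from the separated molecules, by 0.4 kcal/mol: the two values count as about the same.

Now free energy, in its harmonic form. I note a 23.3 kcal/mol barrier above the separated molecules, in free energy (harmonic, 1 atm) at ωB97M-V/def2-TZVP//B3LYP-D3(BJ)/def2-SVP in the gas phase. Going from electronic energy to free energy (harmonic, 1 atm) at B3LYP-D3(BJ)/def2-SVP in the gas phase raises the barrier, counted from the separated molecules, by 13.0 kcal/mol.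

Then the low modes. The treatment after Grimme gives each vibration an entropy between that of a harmonic oscillator and that of a free rotor, closer to the rotor the softer the vibration, and it leaves zero-point energy and enthalpy harmonic. Handling the low modes this way, I arrive at a 24.4 kcal/mol barrier above the separated molecules, in free energy (low modes after Grimme, 1 atm) at ωB97M-V/def2-TZVP//B3LYP-D3(BJ)/def2-SVP in the gas phase.

The standard state is my last switch. In the harmonic form I now have a 21.4 kcal/mol barrier above the separated molecules, in free energy (harmonic, 1 M) at ωB97M-V/def2-TZVP//B3LYP-D3(BJ)/def2-SVP in the gas phase. With the low modes treated as above, I record a 22.5 kcal/mol barrier above the separated molecules, in free energy (low modes after Grimme, 1 M) at ωB97M-V/def2-TZVP//B3LYP-D3(BJ)/def2-SVP in the gas phase.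

Where does the step lead? I find a -40.4 kcal/mol reaction energy between the minima at the two ends of the path, in electronic energy at B3LYP-D3(BJ)/def2-SVP in the gas phase. I also find a -46.8 kcal/mol reaction energy between the minima at the two ends of the path, in electronic energy at ωB97M-V/def2-TZVP//B3LYP-D3(BJ)/def2-SVP in the gas phase.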